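Notes to self on the methoxy shift that opens the small ring. The forecaster thought at once of a ring opening tied to the migration of a methoxy group across the ring. The starting structure is `[H]/N=C1\CC1(OC)OC`, with labels `[H]/N=[C:1]1\[CH2:7][C:8]1(OC)[O:9]C`. It has a three-membered ring made of C1, C7 and C8. C1 carries the imine nitrogen, C7 is the methylene carbon, and C8 carries two methoxy groups, one of them through O9. The product is `[H]/N=[C:1](\[O:9]C)[C:8](=[CH2:7])OC`. Reading the two drawings against each other: C1-O9 forms, C1-C7 breaks, C8-O9 breaks, and C8-C7 rises to a double bond. C1 ends up bonded to both nitrogen and oxygen, and C8 keeps its other methoxy group next to the new double bond.

How the forecast went from there. The forecaster reasoned that positive character developing on C8 would be spread onto the methoxy oxygen that stays behind. It thought the imine nitrogen could take up negative character building on C1 as O9 comes over. Opening the small ring was expected to give an extra push. The forecaster pictured a transition state with charge separation, in which the ring bond would be stretched a good way and the new carbon-oxygen bond would be only partly made. On the cost, the forecaster argued that three bonds changing at once and an oxygen travelling across the ring should still ask for a fair price in the gas phase, but that the stabilising groups would keep this price below that of a ring without them. For the geometry, C1-C7 was expected to be pulled out a long way beyond its starting value, and C1-O9 was expected to be somewhat longer than an ordinary carbon-oxygen bond. The forecaster judged that bond breaking would be advanced and bond making moderately advanced, so that the transition state should sit between the extremes.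

Now the calculation, geometry to begin with. The reacting atoms form a ring of four atoms at the saddle point, and the optimised structure has a single imaginary frequency of 555i cm-1. For the new bond to oxygen, the saddle point shows C1-O9 measuring 1.72 Å at the transition state, on its way to C1-O9 measuring 1.36 Å at the product end of the path. The blind forecast of 2.05 Å for C1-O9 at the transition state came out 0.33 Å too long. The ring bond starts with C1-C7 measuring 1.49 Å at the reactant end of the path and the computed saddle point has C1-C7 measuring 1.64 Å at the transition state. On this distance, the forecast of 2.15 Å for C1-C7 came out 0.51 Å too long. The third bond, the one that O9 leaves, goes from C8-O9 measuring 1.38 Å at the reactant end of the path to C8-O9 measuring 2.08 Å at the transition state.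

Next question: how far has each bond come? A word on terms: by bond order is meant the Wiberg bond order in the IAO basis, by charge the IAO charge, at B3LYP-D3(BJ)/def2-SVP. For the bond that O9 gives up, C8-O9 stands at 74% of its change in bond order at the transition state. For the bond that O9 makes, C1-O9 stands at 42% of its change in bond order. For the ring bond, C1-C7 stands at 24% of its change in bond order. Side by side, the bond order of C1-C7 at the transition state, 0.74, is larger than that of C8-O9, 0.26. As for the sequence, along the path C8-O9 changes before C1-O9, and along the path C1-C7 lags behind C8-O9. Worth noting for later that the path has a single stage, with a synchronicity of 0.71 at the transition state. Over the whole set, the three forming and breaking bonds have made 47% of their change in bond order on average at the transition state. Where the saddle point sits on the path: the blind forecast that the transition state would be central holds: this is a central transition state.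

Charges, each atom against its own starting value. O9 goes from -0.37 e on O9 at the reactant end of the path to -0.48 e on O9 at the transition state. C1 goes from 0.14 e on C1 at the reactant end of the path to 0.25 e on C1 at the transition state. The forecaster's guess that negative character would build on C1 does not hold, as C1 becomes more positive. C8 goes from 0.36 e on C8 at the reactant end of the path to 0.33 e on C8 at the transition state.

Energies come at the end. Convention for these notes: energies are given in electronic energy at ωB97M-V/def2-TZVP//B3LYP-D3(BJ)/def2-SVP in the gas phase, unless something else is named, and a barrier is counted from the minimum at the reactant end of the path. Between the two ends, the calculation finds a reaction energy in electronic energy between the minima at the two ends of the path at ωB97M-V/def2-TZVP//B3LYP-D3(BJ)/def2-SVP in the gas phase that comes to -28.5 kcal/mol. The climb to the saddle point comes out as a barrier in electronic energy above the minimum at the reactant end of the path at ωB97M-V/def2-TZVP//B3LYP-D3(BJ)/def2-SVP in the gas phase that comes to 65.8 kcal/mol. The blind forecast of 30.0 kcal/mol for the barrier in electronic energy above the minimum at the reactant end of the path at ωB97M-V/def2-TZVP//B3LYP-D3(BJ)/def2-SVP in the gas phase came out 35.8 kcal/mol too low.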